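Start at the board, with the groups on the reacting atoms: `FC(F)(F)[C:4]#[N+:3][O-:2].CO/[CH:7]=[CH:6]/[N+](=O)[O-]>>CO[C@@H:7]1[O:2][N:3]=[C:4](C(F)(F)F)[C@H:6]1[N+](=O)[O-]`. On the left stands a nitrile oxide, `[O-:2][N+:3]#[C:4]C(F)(F)F`. Its three reacting atoms run O2, N3, C4, with a formal negative charge on O2 and a formal positive charge on N3, and C4 carries the trifluoromethyl group. Beside it stands an alkene, `CO/[CH:7]=[CH:6]/[N+](=O)[O-]`, with one substituent on each carbon of the double bond. C7 holds a methoxy group through its oxygen, C6 holds a nitro group through its nitrogen, and each of these carbons keeps one hydrogen. The methoxy and nitro groups are drawn trans across C6-C7.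

Which ends meet? Now read the product, `CO[C@@H:7]1[O:2][N:3]=[C:4](C(F)(F)F)[C@H:6]1[N+](=O)[O-]`. There O2 is bonded to C7 and C4 is bonded to C6. So the oxygen end of the nitrile oxide has joined the carbon bearing the methoxy group, and its carbon end has joined the carbon bearing the nitro group. Two bonds form, C4-C6 and O2-C7, in the same step.

What else has to change? C4-N3 is a triple bond on the left and a double bond on the right, and C6-C7 drops to a single bond. N3 and O2 stay joined, and the formal charges on these two atoms are gone in the product. Count the ring in the product: O2, N3, C4, C6, C7, five atoms as drawn. C4 keeps its trifluoromethyl group, C6 keeps its nitro group, and C7 keeps its methoxy group. At the saddle point between these structures, the reacting atoms form a ring of five atoms.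

How high is that saddle point? Energies are electronic, at B3LYP-D3(BJ)/def2-SVP; the barrier is counted from the complex of the two partners; each number in a solvent rests on single points at the gas-phase geometries and is set against the gas phase; 0.5 kcal/mol or less counts as about the same. For this step the calculation finds a barrier of 13.5 kcal/mol in the gas phase. For acetonitrile, the conductor-like model lowers the barrier by 0.4 kcal/mol; SMD lowers it by 0.5 kcal/mol: both count as about the same as in the gas phase. For toluene, the conductor-like model lowers the barrier by 0.2 kcal/mol; SMD raises it by 0.2 kcal/mol: both count as about the same as in the gas phase. In the conductor-like model the barrier comes out about the same in acetonitrile and in toluene: 0.2 kcal/mol apart. Charges are IAO charges. The labelled atoms, as drawn, are O2, N3 and C4 of the nitrile oxide with C6 and C7 of the alkene, and at them C4-C6 and O2-C7 form, C4-N3 goes from triple to double and C6-C7 drops to a single bond. The labelled atoms bear 0.13 e less charge, whatever its sign, at the transition state than at the reactant end of the path. Of every 100 steps computed alike whose labelled atoms bear over 0.10 e less charge, signs aside, at the transition state, acetonitrile in the conductor-like model lowers the barrier in 31, leaves it about the same in 36 and raises it in 33: this step is one of the 36 with about the same barrier; in SMD acetonitrile leaves this step's barrier about the same.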